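When you tell me the barrier of this step, which number do you mean?

Start from the bonds in `c1coc(C[CH:3]=[O+:2][BH3-:5])c1>>c1coc(C[CH2:3][O:2][BH2:5])c1`: H5-C3 forms and B5-H5 breaks. The step drawn here, read from left to right, is a hydride shift from boron to carbon in the Lewis adduct of a borane and a carbonyl compound. Read the two sides atom by atom. On the left, O2 carries the formal positive charge, B5 carries the formal negative charge, and C3-O2 is drawn double. On the right, both formal charges are gone, and C3-O2 drops to a single bond. The five-membered ring and the methylene group that links it to C3 are drawn alike on both sides.

Your question now splits into three. How high does the saddle point stand? Does the number stay put when the kind of energy changes? And from which point does the count begin?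

We need a convention before any energy. The level is ωB97M-V/def2-TZVP//B3LYP-D3(BJ)/def2-SVP in the gas phase and the energies are given in electronic energy, unless something else is named; a barrier is counted from the reactant at its lowest located minimum. On that footing, the step has a 13.2 kcal/mol barrier in electronic energy above the reactant at its lowest located minimum at ωB97M-V/def2-TZVP//B3LYP-D3(BJ)/def2-SVP in the gas phase.

Now walk from one kind of energy to the next, beginning with the bare electronic energy. Zero-point energy is the next term to bring in, and with it the calculation reports a 12.0 kcal/mol barrier in electronic energy with zero-point energy above the reactant at its lowest located minimum at ωB97M-V/def2-TZVP//B3LYP-D3(BJ)/def2-SVP in the gas phase. The enthalpy of activation is the enthalpy of the saddle point minus the enthalpy of the reactant, with the zero-point and thermal terms included. For this step, the figure is an 11.8 kcal/mol barrier in enthalpy above the reactant at its lowest located minimum at ωB97M-V/def2-TZVP//B3LYP-D3(BJ)/def2-SVP in the gas phase.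

Free energy is the next kind, and the harmonic treatment yields a 12.4 kcal/mol barrier in free energy (harmonic, 1 atm) above the reactant at its lowest located minimum at ωB97M-V/def2-TZVP//B3LYP-D3(BJ)/def2-SVP in the gas phase. How far does that carry us from the electronic number? Going from electronic energy to free energy (harmonic, 1 atm) at B3LYP-D3(BJ)/def2-SVP in the gas phase moves the barrier, counted from the reactant at its lowest located minimum, by 0.8 kcal/mol, which counts as about the same. The low modes can be handled after Grimme, and the step then has a 12.3 kcal/mol barrier in free energy (low modes after Grimme, 1 atm) above the reactant at its lowest located minimum at ωB97M-V/def2-TZVP//B3LYP-D3(BJ)/def2-SVP in the gas phase.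

The standard state is the remaining setting. With the harmonic treatment, the step has a 12.4 kcal/mol barrier in free energy (harmonic, 1 M) above the reactant at its lowest located minimum at ωB97M-V/def2-TZVP//B3LYP-D3(BJ)/def2-SVP in the gas phase. With the low modes after Grimme, it has a 12.3 kcal/mol barrier in free energy (low modes after Grimme, 1 M) above the reactant at its lowest located minimum at ωB97M-V/def2-TZVP//B3LYP-D3(BJ)/def2-SVP in the gas phase.

From where is the barrier counted? So far, the count has started from the reactant at its lowest located minimum. The reactant here is one molecule. The minimum at the reactant end of the path is a starting point of its own, and from it the calculation gives a 13.4 kcal/mol barrier in electronic energy above the minimum at the reactant end of the path at ωB97M-V/def2-TZVP//B3LYP-D3(BJ)/def2-SVP in the gas phase.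

Where does the step lead? It leads to `[BH2:5][O:2][CH2:3]Cc1ccco1`, in which C3 carries the former H5 and O2 is bonded to B5. The step ends with a -39.2 kcal/mol reaction energy in electronic energy between the minima at the two ends of the path at B3LYP-D3(BJ)/def2-SVP in the gas phase. It also has a -39.8 kcal/mol reaction energy in electronic energy between the minima at the two ends of the path at ωB97M-V/def2-TZVP//B3LYP-D3(BJ)/def2-SVP in the gas phase.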